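Let us begin with the ring of six reacting atoms at the saddle point of this step, `CC(=O)O/[CH:5]=[CH:3]/[C:6](C)=[CH2:8].C/[CH:1]=[CH:9]\C=O>>CC(=O)O[C@H:5]1[CH:3]=[C:6](C)[CH2:8][C@H:9](C=O)[C@@H:1]1C`: C5, C3, C6, C8, C9 and C1, in that order around the ring.

As drawn, from left to right, this step is a Diels-Alder reaction.

We read the two partners off the board. In `[CH2:8]=[C:6](C)/[CH:3]=[CH:5]/OC(C)=O`, C5 carries the acetoxy group, C6 carries a methyl group, and C8 is a methylene end. In `C/[CH:1]=[CH:9]\C=O`, C1 carries a methyl group and C9 carries the formyl group. Two bonds form: C8-C9 and C5-C1. In the same step C3-C5, C8-C6 and C9-C1 each drop to a single bond, and C6-C3 rises to a double bond. That leaves us with `CC(=O)O[C@H:5]1[CH:3]=[C:6](C)[CH2:8][C@H:9](C=O)[C@@H:1]1C`, a ring of six carbons with its one double bond between C6 and C3. The saddle point in the calculation is exo, with the formyl group s-cis to the reacting C9-C1 double bond.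

Where do our structures come from? The saddle point and the minima on both sides are optimised at B3LYP-D3(BJ)/def2-SVP, and every other level we look at today is a single point on those geometries. So we have some open questions on the board. How high is the barrier at each level? What does going from the geometry's own level to each of the others do to that number? And what becomes of the reaction energy from level to level?

One convention before any number appears: energies are given in electronic energy at B3LYP-D3(BJ)/def2-SVP in the gas phase and a barrier is counted from the separated molecules, unless something else is named.

Let us take the shifts before the barriers. We stay with one functional and change the basis set, and in electronic energy in the gas phase, the change from B3LYP-D3(BJ)/def2-SVP to B3LYP-D3(BJ)/def2-TZVP//B3LYP-D3(BJ)/def2-SVP raises the barrier, counted from the separated molecules, by 3.9 kcal/mol. Now we change both functional and basis set: in electronic energy in the gas phase, the change from B3LYP-D3(BJ)/def2-SVP to M06-2X/6-311+G(d,p)//B3LYP-D3(BJ)/def2-SVP raises the barrier, counted from the separated molecules, by 3.7 kcal/mol. We keep that basis set and take a third functional, and in electronic energy in the gas phase, the change from B3LYP-D3(BJ)/def2-SVP to ωB97X-D/6-311+G(d,p)//B3LYP-D3(BJ)/def2-SVP raises the barrier, counted from the separated molecules, by 6.2 kcal/mol.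

Now the barriers themselves, level by level in the same order. We start from the geometry's own level, where the calculation has a 15.8 kcal/mol barrier at B3LYP-D3(BJ)/def2-SVP in the gas phase, in electronic energy, above the separated molecules. The change of basis set leaves us with a 19.7 kcal/mol barrier at B3LYP-D3(BJ)/def2-TZVP//B3LYP-D3(BJ)/def2-SVP in the gas phase, in electronic energy, above the separated molecules. Our second functional comes out with a 19.5 kcal/mol barrier at M06-2X/6-311+G(d,p)//B3LYP-D3(BJ)/def2-SVP in the gas phase, in electronic energy, above the separated molecules. The third functional brings us to a 22.0 kcal/mol barrier at ωB97X-D/6-311+G(d,p)//B3LYP-D3(BJ)/def2-SVP in the gas phase, in electronic energy, above the separated molecules.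

That leaves the two ends of the step, the relaxed partners on the left and the relaxed ring on the right. How do they stand to each other? We write down the same four levels in the same order. The geometry's own level has a reaction energy of -43.7 kcal/mol at B3LYP-D3(BJ)/def2-SVP in the gas phase, in electronic energy, between the separate, relaxed molecules of the two sides. With the change of basis set we have a reaction energy of -37.4 kcal/mol at B3LYP-D3(BJ)/def2-TZVP//B3LYP-D3(BJ)/def2-SVP in the gas phase, in electronic energy, between the separate, relaxed molecules of the two sides. Our second functional comes out with a reaction energy of -47.8 kcal/mol at M06-2X/6-311+G(d,p)//B3LYP-D3(BJ)/def2-SVP in the gas phase, in electronic energy, between the separate, relaxed molecules of the two sides. The third functional brings us to a reaction energy of -48.7 kcal/mol at ωB97X-D/6-311+G(d,p)//B3LYP-D3(BJ)/def2-SVP in the gas phase, in electronic energy, between the separate, relaxed molecules of the two sides.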